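In `CC(=O)[C:1]#[N+:6][O-:4].C/[N:3]=[CH:2]/CC(F)(F)F>>CC(=O)[C:1]1=[N:6][O:4][C@@H:2](CC(F)(F)F)[N:3]1C` the bonds to be made are C1-N3 and O4-C2. The step drawn here, read from left to right, is a 1,3-dipolar cycloaddition of a nitrile oxide to an imine.

One molecule is the nitrile oxide `CC(=O)[C:1]#[N+:6][O-:4]`, and its carbon end, C1, carries an acetyl group. C1 is joined by a triple bond to N6, which bears the formal positive charge, and N6 is joined by a single bond to O4, which bears the formal negative charge. The other molecule is the imine `C/[N:3]=[CH:2]/CC(F)(F)F`. Its nitrogen, N3, carries a methyl group, and its carbon, C2, carries one hydrogen and a methylene group that ends in a trifluoromethyl group. The two molecules join end to end. The bond C1-N3 forms between the carbon of the nitrile oxide and the imine nitrogen, and O4-C2 forms between the oxygen of the nitrile oxide and the imine carbon. N3-C2 drops to a single bond. At the saddle point the reacting atoms form a ring of five atoms.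

The product `CC(=O)[C:1]1=[N:6][O:4][C@@H:2](CC(F)(F)F)[N:3]1C` holds a new five-membered ring, closed through C1, N6, O4, C2 and N3, with C1-N6 as its one double bond and with formal charges gone. The acetyl group now stands on the ring at C1, the methyl group on N3, and C2 is a stereocentre bearing O4, N3, hydrogen and the fluorinated side chain.

Counted from the separated molecules: electronic energies, gas phase, geometries from B3LYP-D3(BJ)/def2-SVP throughout. +5.1 kcal/mol: by so much this step's barrier moves from B3LYP-D3(BJ)/def2-SVP, 4.2 kcal/mol, to ωB97M-V/def2-TZVP, 9.3 kcal/mol. The class's own record, 57 steps computed alike: a median move of +4.3 kcal/mol, eight of ten from +3.4 kcal/mol to +5.4 kcal/mol: this step lies inside that span. A next step of this class computed alike: its barrier at B3LYP-D3(BJ)/def2-SVP plus the class's median, give or take 1.1 kcal/mol, is what to expect at ωB97M-V/def2-TZVP: it held in eight of ten or more of these steps. For this step too the sum came within the allowance: 8.5 kcal/mol, 0.8 kcal/mol from its barrier at ωB97M-V/def2-TZVP; with nothing added the two barriers lie 5.1 kcal/mol apart; this step is one of the 57 steps counted.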